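`C=[CH:9][N:2](C)C.[H]/[N:6]=[CH:4]/N`

Which of the bonds N2-C4, C9-N6, N2-C9 and C4-N6 have to be made, and which have to be broken? You can read that from the reaction as drawn: `C=[CH:9][N:2](C)C.[H]/[N:6]=[CH:4]/N>>C=[CH:9][NH:6][CH:4](N)[N:2](C)C`. Sorted by what happens to the bonds, this step stands with steps that start from two molecules, from a public data set, recomputed at one level, in which likewise two carbon-nitrogen bonds form, a carbon-nitrogen bond breaks and a carbon-nitrogen double bond becomes a single bond. Membership goes by the changing bonds and by which of them share an atom, not by what else the molecules bear; the largest member has 10 non-hydrogen atoms.

Start with the left-hand molecule, `C=[CH:9][N:2](C)C`. What is it? It is a tertiary amine whose nitrogen, N2, carries two methyl groups and a vinyl group. C9 is the vinyl carbon bonded to N2, and it carries one hydrogen and a double bond to a methylene end. And the partner? You are looking at formamidine, `[H]/[N:6]=[CH:4]/N`. Its carbon, C4, carries one hydrogen, an amino group and a double bond to N6, and N6 carries one hydrogen.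

Now take the changes one by one. N2-C9 breaks. N2-C4 forms, and C9-N6 forms. C4-N6 drops to a single bond. Where do these four bonds meet? At the saddle point, N2, C4, N6 and C9 make up a ring of four atoms, and each changing bond is one side of it. What do you have in the product, `C=[CH:9][NH:6][CH:4](N)[N:2](C)C`? The dimethylamino group and the amino group both stand on C4, which also bears N6 and one hydrogen, and the vinyl group now stands on N6.

The two barriers told here count from the separated molecules; in this class two molecules meet at the saddle point; all at B3LYP-D3(BJ)/def2-SVP, geometries and harmonic frequencies too, as ideal gases at 298.15 K and 1 atm each. To the electronic barrier are added the changes in zero-point energy and thermal enthalpy and the entropy term, which is minus the temperature times the change in entropy. This step has an electronic barrier of 59.2 kcal/mol; in free energy it stands at 73.8 kcal/mol: a correction of +14.6 kcal/mol. +14.5 kcal/mol is the entropy term by itself: where two molecules moved and turned freely, one unit does so at the saddle point, and the rest has become vibration. 102 steps of the class are counted: their median correction is +13.9 kcal/mol, and four of five run from +12.0 kcal/mol to +15.1 kcal/mol; this step's correction lies inside that range. For a further step of the class: its electronic barrier plus 13.9 kcal/mol, margin 1.9 kcal/mol: enough in at least four of five counted steps. Applied here the rule yields 73.1 kcal/mol, the calculation 73.8 kcal/mol; that leaves 0.7 kcal/mol, which is inside the margin.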